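On seeing `CC(C)[C@@H:3]([CH:2]=[CH2:7])[O:4][C:1]#[N:6]` beside `CC(C)/[CH:3]=[CH:2]\[CH2:7][N:6]=[C:1]=[O:4]`, the forecaster thought of a shift round a closed loop of the reacting atoms. It pictured the oxygen letting go of the allylic carbon while the nitrogen reached for the terminal alkene carbon, and it expected all of this to happen in a single event.

What do the drawn structures themselves say? In the reactant O4 is bonded to C3, and C3 carries the isopropyl group and the vinyl group made of C2 and C7. The cyanate carbon C1 stands between O4 and N6. In the product N6 is bonded to C7, and O4 is bonded to C1 alone. The new bond is N6-C7, and O4-C3 breaks. C3-C2 rises to a double bond, and C2-C7 drops to a single bond. C1-O4 rises to a double bond, and N6-C1 goes from triple to double as drawn. The reacting atoms form a ring of six atoms at the transition state.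

Where on the way from reactant to product should the transition state lie? The forecaster reasoned that turning a cyanate into an isocyanate should release much energy. It reasoned that such a step should have a transition state that looks like the reactant. The forecaster judged the new bond to nitrogen to be still long there, and it thought that this pointed the same way.

How long should the two bonds be? The forecaster expected the carbon-oxygen bond to be stretched beyond a normal single bond without being broken. The nitrogen was thought to be only starting to bond, so the forecaster expected a still greater distance for the forming bond.

How high should the barrier be? The forecaster argued that the isopropyl group on C3 should steady any positive charge that grows there as the oxygen leaves. It thought that the unsubstituted end C7 would offer the nitrogen an open approach. Both effects were expected to make the climb somewhat easier than in the parent compound, and the forecaster assumed that such shifts should go without heating.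

Now to the optimised geometry, beginning with the breaking bond. The starting minimum has O4-C3 measuring 1.49 Å at the reactant end of the path, and at the saddle point the calculation finds O4-C3 measuring 2.07 Å at the transition state. For this distance, the forecast of 1.98 Å for O4-C3 was 0.09 Å too short, which counts as a hit.

The forming bond comes next. The saddle point shows N6-C7 measuring 2.44 Å, against N6-C7 measuring 1.45 Å at the product end of the path. The blind forecast of 2.30 Å for N6-C7 at the transition state was 0.14 Å too short, which counts as a hit.

How far have the two bonds come in terms of bonding? A word on the measures: charges are IAO charges and bond orders are Wiberg bond orders in the IAO basis, at B3LYP-D3(BJ)/def2-SVP. By these measures O4-C3 stands at 62% of its change in bond order at the transition state, and N6-C7 stands at 18% of its change in bond order. In the computed path along the path N6-C7 lags behind O4-C3. Over both bonds, on average the two forming and breaking bonds stand at 40% of their change in bond order at the transition state. As to the place of the saddle point, the blind forecast that the transition state would be early holds: this is an early transition state.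

The remaining question is the height of the climb. For the energies, the level is ωB97M-V/def2-TZVP//B3LYP-D3(BJ)/def2-SVP in the gas phase and the energies are given in electronic energy, unless something else is named; a barrier is counted from the minimum at the reactant end of the path. The end points of the path are separated by a -24.9 kcal/mol reaction energy in electronic energy between the minima at the two ends of the path at ωB97M-V/def2-TZVP//B3LYP-D3(BJ)/def2-SVP in the gas phase. The climb itself comes out as an 18.3 kcal/mol barrier in electronic energy above the minimum at the reactant end of the path at ωB97M-V/def2-TZVP//B3LYP-D3(BJ)/def2-SVP in the gas phase. Against that number, the blind forecast of 21.0 kcal/mol for the barrier in electronic energy above the minimum at the reactant end of the path at ωB97M-V/def2-TZVP//B3LYP-D3(BJ)/def2-SVP in the gas phase was 2.7 kcal/mol too high.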